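`C[C@@H:1]1[C:7](=O)[CH:3]=[C:9]1c1ccccc1Cl`

C7-C1 breaks, and that is the one bond that has to be cut; no new connection between two atoms has to be made. Three other bonds change their order in the same step: C7-C3 rises to a double bond, C9-C1 rises to a double bond, and C3-C9 drops to a single bond.

The reactant is `C[C@@H]1C(=O)C=C1c1ccccc1Cl`, a carbon ring of four atoms that holds a ketone and one carbon-carbon double bond. In the labelled form, `C[C@@H:1]1[C:7](=O)[CH:3]=[C:9]1c1ccccc1Cl`, the ring runs from C1 to C7, on to C3 and C9, and back to C1. C7 is the carbonyl carbon. C1 is a stereocentre that bears a methyl group and one hydrogen. C3 bears one hydrogen and is doubly bonded to C9. C9 bears the aryl group, a phenyl ring with chlorine on the ring carbon next to the point of attachment. The bond that breaks joins the carbonyl carbon to the carbon with the methyl group.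

The product is `C/C=C(/C=C=O)c1ccccc1Cl`, labelled `C/[CH:1]=[C:9](\c1ccccc1Cl)[CH:3]=[C:7]=O`: an open chain that runs C1, C9, C3, C7 and ends in the oxygen on C7. Every group stays on its atom. The methyl group and the hydrogen remain on C1, which is now an alkene carbon, and the stereocentre of the reactant is gone. The chlorophenyl group remains on C9, and the chlorine remains on its ring carbon. As drawn, the methyl group and the chlorophenyl group stand cis across the double bond between C1 and C9. C3 keeps its hydrogen and links the two unsaturated parts of the chain. C7 now has only two neighbours, C3 and the oxygen, and is doubly bonded to each, so the chain ends in a cumulated carbon-carbon-oxygen unit.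

As drawn, this reaction is an electrocyclic ring opening of a cyclobutenone to a vinylketene; a card of that class is counted over 45 such reactions that we have computed ourselves, each with a path that joins its two ends; all of them lie outside the larger kinds of reactant in this class, and have an aryl or hetaryl group as their varied group. A barrier counts from the minimum at the reactant end of the path; all energies are electronic, at ωB97M-V/def2-TZVP//B3LYP-D3(BJ)/def2-SVP in the gas phase. From 21.7 kcal/mol to 32.7 kcal/mol run the middle eight tenths of the card's barriers; the median of all is 26.0 kcal/mol. The card's test on itself: each member is left out in turn and given the median of the others; the mean absolute error is 3.2 kcal/mol, and 42% of the estimates lie within two kcal/mol. The card's estimate for this reaction, made without it, comes to 25.9 kcal/mol. The barrier from the calculation itself is 27.8 kcal/mol. Among the card's barriers this one lies inside the span that holds eight of ten. The estimate came out 1.9 kcal/mol too low, a miss smaller than the card's mean error of 3.2 kcal/mol. At the saddle point, C7-C1 measures 2.09 Å to 2.17 Å in eight of ten of the card's reactions, 2.13 Å by the card's estimate and 2.09 Å in the calculation. As judged by how far its bonds have changed, the saddle point is central.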